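Study notes, silyl-assisted loss of fluoride, two members. As drawn, the 2-fluorophenyl member is `Fc1ccccc1[C@@H:9]([F:5])[CH2:2][SiH3:8]>>Fc1ccccc1[CH:9]=[CH2:2].[F:5][SiH3:8]`, and the 2-pyridyl member is `c1ccc([C@H:9]([F:5])[CH2:2][SiH3:8])nc1>>[F:5][SiH3:8].c1ccc([CH:9]=[CH2:2])nc1`. Read the skeleton off first. C9 carries F5, one hydrogen and the ring. C2 is its neighbour, a methylene carbon that carries the silyl group through Si8. F5 has to travel from C9 to Si8: Si8-F5 forms, Si8-C2 breaks, C9-F5 breaks, and C2-C9 rises to a double bond. Each member gives a vinyl-substituted ring plus a silicon fragment that now holds F5.

The one thing changed is the group on C9, and C9 is an atom that loses a bond, so the change sits directly on the reacting centre. In the 2-fluorophenyl group, the ring carbon next to the attachment point bears a fluorine. In the 2-pyridyl group, that neighbouring ring position is the nitrogen.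

Now the forecaster's line of thought. The forecaster reasoned that C9 would carry partial positive charge at the transition state. It expected the ring on C9 to decide a good share of the barrier through its tolerance of that charge. The forecaster thought the 2-fluorophenyl ring would stabilize the charge about as well as phenyl would, only slightly less. The forecaster reasoned that the 2-pyridyl nitrogen would pull density out of the ring, and that a cationic centre beside it would be noticeably less stabilized. The forecaster expected the 2-fluorophenyl member to have the lower barrier, and it guessed a definite size for the margin.

The level is ωB97M-V/def2-TZVP//B3LYP-D3(BJ)/def2-SVP in the gas phase and the energies are given in electronic energy, unless something else is named; a barrier is counted from the reactant at its lowest located minimum. The blind forecast that the 2-fluorophenyl member would have the lower barrier holds: the barrier in electronic energy above the reactant at its lowest located minimum at ωB97M-V/def2-TZVP//B3LYP-D3(BJ)/def2-SVP in the gas phase for the 2-fluorophenyl member, 30.8 kcal/mol, is lower than that for the 2-pyridyl member, 32.9 kcal/mol.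

Now the size of the difference. The barrier in electronic energy above the reactant at its lowest located minimum at ωB97M-V/def2-TZVP//B3LYP-D3(BJ)/def2-SVP in the gas phase of the 2-fluorophenyl member lies 2.1 kcal/mol below that of the 2-pyridyl member. The blind forecast of 3.0 kcal/mol for the gap by which the 2-fluorophenyl member would lie below the other, both barriers taken in electronic energy above the reactant at its lowest located minimum at ωB97M-V/def2-TZVP//B3LYP-D3(BJ)/def2-SVP in the gas phase, came out 0.9 kcal/mol too large, which counts as a hit.

On to the two transition states, bond by bond. The charges are IAO charges and the bond orders are of Wiberg's kind, in the IAO basis, at B3LYP-D3(BJ)/def2-SVP. C9-F5 is the bond on the atom that carries the changed group, and Si8-C2 is the other bond that breaks. Setting those two against each other within each member, at the transition state of the 2-fluorophenyl member, Si8-C2 is less advanced than C9-F5, and at the transition state of the 2-pyridyl member, Si8-C2 is less advanced than C9-F5. Next, the place of the saddle point on the path: the transition state is central in both members. Now the two members set against each other, bond by bond and atom by atom. The two members are about the same in the share of its change in bond order that Si8-F5 has made, the share of its change in bond order that Si8-C2 has made, the share of its change in bond order that C9-F5 has made, the charge on Si8, the charge on C2, the charge on C9 and the charge on F5, all at the transition state.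

Where the step ends: the reaction energy in electronic energy between the separate, relaxed molecules of the two sides at ωB97M-V/def2-TZVP//B3LYP-D3(BJ)/def2-SVP in the gas phase for the 2-pyridyl member, -12.8 kcal/mol, and that for the 2-fluorophenyl member, -13.6 kcal/mol, are about the same. Last, a second pair of barriers: the barrier in electronic energy above the reactant at its lowest located minimum at B3LYP-D3(BJ)/def2-SVP in the gas phase for the 2-fluorophenyl member, 32.4 kcal/mol, is lower than that for the 2-pyridyl member, 34.8 kcal/mol.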